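Which bonds are made and broken in `COC[C:7]1=[C:1](C)[C@H:10]2[N:11]=[N:4][C@:2]1(C)[N:8]=[N:5]2>>COC[c:7]1[c:2](C)[n:4][n:11][cH:10][c:1]1C.[N:5]#[N:8]`, and what stands on each side?

The step drawn here, read from left to right, is a retro-Diels-Alder loss of dinitrogen from the bicyclic adduct of an azine and an alkyne.

C2-N8 and N5-C10 are the two bonds that break, and both are drawn single in the reactant. The reactant is a bicyclic molecule with C2 and C10 as its bridgeheads. Three bridges of two atoms each join these bridgeheads: N8 and N5, N4 and N11, C7 and C1, and each bridge is drawn with a double bond. The broken bonds end on different carbons: C2 carries a methyl group, and C10 carries a hydrogen. On the carbon bridge, C1 carries a methyl group and C7 a methoxymethyl group. The N8 and N5 bridge leaves as dinitrogen, one of the two products, and N8-N5 rises to a triple bond. The other product is a six-membered ring of four carbon atoms and two neighbouring nitrogen atoms. Its atoms run C2, N4, N11, C10, C1, C7, and all six ring bonds are drawn alike. C2-N4 and C10-N11 gain double-bond character, and so do C2-C7 and C10-C1. No new bond joins atoms that stood apart in the reactant.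

Both levels are run on one set of geometries, from B3LYP-D3(BJ)/def2-SVP; reaction energies are differences between the separate, relaxed molecules of the two sides; all energies are electronic energies in the gas phase.

This step's reaction energy reads -62.5 kcal/mol at B3LYP/def2-SVP and -57.2 kcal/mol at B3LYP-D3(BJ)/def2-SVP: the reaction energy shifts by +5.3 kcal/mol.

Over 54 counted steps of this class, the median shift is +5.2 kcal/mol, with eight of ten between +5.0 kcal/mol and +5.4 kcal/mol; this step is among those counted and lies inside that span.

For a further step of this class, the class's rule gives that step's reaction energy at B3LYP-D3(BJ)/def2-SVP as the one at B3LYP/def2-SVP plus 5.2 kcal/mol; 0.2 kcal/mol is the margin (how far that span reaches from its median); the margin is on the shift between the two levels alone, not on how accurate either level is.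

On this step: -62.5 kcal/mol plus 5.2 kcal/mol gives -57.3 kcal/mol; at B3LYP-D3(BJ)/def2-SVP the calculation gives -57.2 kcal/mol, 0.1 kcal/mol away, inside the margin; the rule aside, 5.3 kcal/mol separates the value at B3LYP/def2-SVP from the value at B3LYP-D3(BJ)/def2-SVP.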